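Start with the groups on the reacting atoms, and keep the drawing in front of you: `COC(=O)c1ccc(/[C:5](=[N:3]\C)[N:9]=[N+:8]=[N-:7])cc1>>COC(=O)c1ccc(-[c:5]2[n:3](C)[n:7][n:8][n:9]2)cc1`. The step drawn here, read from left to right, is an azide-tetrazole ring closure.

What do you see on the left? You see one molecule: a benzene ring with a methyl ester group and, para to that ester, the carbon C5. C5 has three partners: the benzene ring, N3 through a double bond, and N9 through a single bond. N3 bears a methyl group. N9 opens the azide chain, which runs N9, N8, N7; N8 has a formal plus charge, and the end atom N7 a formal minus charge. Which atoms are the reacting ends, then? They are N3 and N7, the two ends of a chain of five atoms: N3, C5, N9, N8, N7.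

And on the right? Again you see one molecule, now with a five-membered ring of one carbon and four nitrogens. The new bond is N3-N7, and it closes that ring. Is any bond gone? None is, as drawn. N3 now has three partners, C5, N7 and its methyl group, and N7 and N8 carry no formal charge. Write the ring with localised bonds and you can read off three further changes. N3-C5 drops to a single bond. C5-N9 rises to a double bond. N8-N9 drops to a single bond.

The energies are electronic, in the gas phase; both levels are run on one set of geometries, from B3LYP-D3(BJ)/def2-SVP; by reaction energy is meant the difference between the reactant and the product, each at its lowest located minimum. At B3LYP-D3(BJ)/def2-SVP this step's reaction energy is -18.1 kcal/mol; at ωB97M-V/def2-TZVP it is -23.4 kcal/mol; the shift is -5.3 kcal/mol. In this class, with 401 steps counted, the shift has a median of -5.7 kcal/mol, eight of ten from -6.2 kcal/mol to -5.1 kcal/mol; this step, one of those counted, lies inside that span. Given a further step of the class, take 5.7 kcal/mol off its reaction energy at B3LYP-D3(BJ)/def2-SVP to estimate the one at ωB97M-V/def2-TZVP; the margin is 0.6 kcal/mol, as far as that span reaches from the median; such a margin covers the move from one level to the other and says nothing of the error left at the second. On this step: -18.1 kcal/mol less 5.7 kcal/mol gives -23.8 kcal/mol; the value computed at ωB97M-V/def2-TZVP is -23.4 kcal/mol; 0.4 kcal/mol apart, inside the margin.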